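Student: I have a carbene and an alkyne on the page; how do I go from the two drawings to what happens between them, and how high is the barrier?

Tutor: Take it slowly, and read the groups off the drawing: `[F:1][C:6][F:9].CC[C:3]#[C:5]c1c(F)c(F)c(F)c(F)c1F>>CC[C:3]1=[C:5](c2c(F)c(F)c(F)c(F)c2F)[C@@:6]1([F:1])[F:9]`. The carbene carbon is C6. As drawn it has two bonds, to F1 and F9, and nothing else. The alkyne has C3 and C5 joined by a triple bond. C3 carries an ethyl group. C5 carries a benzene ring with fluorine on all five remaining ring positions. Neither C3 nor C5 bears a hydrogen, and the hydrogens of the alkyne all sit in the ethyl group. The two ends of the triple bond carry different groups, so the alkyne has two distinct ends.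

Now look to the right of the arrow. As drawn, from left to right, this step is an addition of a singlet carbene to an alkyne (a cyclopropene forms). The product holds a three-membered ring. Two bonds form, C6-C3 and C6-C5, and C6 ends up with four bonds as drawn. C3-C5, triple on the left, is drawn double on the right. The ethyl group stays on C3, the fluorinated ring stays on C5, and F1 and F9 stay on C6. That is all the drawing can tell you, and the rest has to come from the calculation.

We need two conventions for what comes next. Unless something else is named, an energy here is an electronic energy at B3LYP-D3(BJ)/def2-SVP in the gas phase, and a barrier is counted from the complex of the two partners. The bond orders are of Wiberg's kind, in the IAO basis and the charges are IAO charges.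

Keep your eye on C6 and on its distances to C3 and C5. 2% into the stretch of the path in which the bonds change, the electronic energy at B3LYP-D3(BJ)/def2-SVP in the gas phase stands at 1.7 kcal/mol above the complex of the two partners; C6-C3 is 2.56 Å long (bond order 0.08), C6-C5 is 2.75 Å long (0.07).

Where does the transition state lie on this stretch? The transition state lies at 30% of the stretch of the path in which the bonds change. Judged by how far the bond changes have come at the transition state, 28% on average (under 40% early, over 60% late), the transition state is early; the per cent of the stretch says where it lies on the way, which is another measure.

How high is that saddle point? The computed saddle point has a barrier in electronic energy above the complex of the two partners at B3LYP-D3(BJ)/def2-SVP in the gas phase that comes to 5.2 kcal/mol. Beside it stands a barrier in electronic energy above the complex of the two partners at ωB97M-V/def2-TZVP//B3LYP-D3(BJ)/def2-SVP in the gas phase that comes to 10.0 kcal/mol. Along the path the bonds change in one stage.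

Which lengths and bond orders do C6-C3 and C6-C5 have on the far side of the transition state? 76% into the stretch of the path in which the bonds change, the electronic energy at B3LYP-D3(BJ)/def2-SVP in the gas phase stands at 10.3 kcal/mol below the complex of the two partners; C6-C3 is 1.44 Å long (bond order 1.01), C6-C5 is 1.94 Å long (0.61). At 76% of that stretch the path is not yet at its end: the energy there lies 41.9 kcal/mol above the minimum at the product end of the path. The path as a whole carries a reaction energy of -52.2 kcal/mol in electronic energy between the minima at the two ends of the path at B3LYP-D3(BJ)/def2-SVP in the gas phase.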